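`C[S@@:9](=[O:1])[CH2:3][CH2:8]c1ccco1`

Start with the groups as drawn. S9 carries a methyl group and the oxygen O1, and it is joined to the methylene carbon C3. Next door, C8 bears the furan ring and the hydrogen H8. The reaction as drawn is `C[S@@:9](=[O:1])[CH2:3][CH2:8]c1ccco1>>C[S:9][OH:1].c1coc([CH:8]=[CH2:3])c1`. The step drawn here, read from left to right, is a sulfoxide syn elimination. One molecule goes in and two come out. On the right, O1 holds the former H8 and stays on S9, while C3 and C8 make up the alkene on the furan ring. The H8-O1 bond forms, the H8-C8 bond breaks and the C3-S9 bond breaks, and C8-C3 rises to a double bond.

The forecaster reasoned that the furan ring would conjugate with the new double bond as it formed. It expected that conjugation to ease the transition state. For the overall balance, the forecaster thought the conjugated alkene would supply the gain. The weak sulfur-oxygen single bond of the sulfenic acid should hold that gain back, and the forecaster expected a net cost in electronic energy.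

Before any energy, one convention: barriers are counted from the reactant at its lowest located minimum; unless something else is named they are given in electronic energy, in the gas phase, at ωB97M-V/def2-TZVP//B3LYP-D3(BJ)/def2-SVP. For this saddle point the calculation gives a barrier of 32.0 kcal/mol in electronic energy above the reactant at its lowest located minimum at ωB97M-V/def2-TZVP//B3LYP-D3(BJ)/def2-SVP in the gas phase. The blind forecast of 26.0 kcal/mol for the barrier in electronic energy above the reactant at its lowest located minimum at ωB97M-V/def2-TZVP//B3LYP-D3(BJ)/def2-SVP in the gas phase was 6.0 kcal/mol too low. A second starting point is the minimum at the reactant end of the path, and the same saddle point then has a barrier of 30.1 kcal/mol in electronic energy above the minimum at the reactant end of the path at ωB97M-V/def2-TZVP//B3LYP-D3(BJ)/def2-SVP in the gas phase.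

Now leave the structures alone and swap the method. Keeping the structures of the saddle point and of the minima on both sides as B3LYP-D3(BJ)/def2-SVP gave them, the barrier in electronic energy above the reactant at its lowest located minimum in the gas phase is 19.3 kcal/mol at B3LYP-D3(BJ)/def2-SVP, 24.8 kcal/mol at B3LYP/6-31G(d), 20.7 kcal/mol at PBE0-D3(BJ)/def2-SVP, 24.2 kcal/mol at ωB97X-D/def2-SVP and 32.0 kcal/mol at ωB97M-V/def2-TZVP. Taken one at a time, in electronic energy in the gas phase, the change from B3LYP-D3(BJ)/def2-SVP to B3LYP/6-31G(d)//B3LYP-D3(BJ)/def2-SVP raises the barrier, counted from the reactant at its lowest located minimum, by 5.5 kcal/mol. For the next swap, in electronic energy in the gas phase, the change from B3LYP-D3(BJ)/def2-SVP to PBE0-D3(BJ)/def2-SVP//B3LYP-D3(BJ)/def2-SVP raises the barrier, counted from the reactant at its lowest located minimum, by 1.4 kcal/mol. For the third, in electronic energy in the gas phase, the change from B3LYP-D3(BJ)/def2-SVP to ωB97X-D/def2-SVP//B3LYP-D3(BJ)/def2-SVP raises the barrier, counted from the reactant at its lowest located minimum, by 4.9 kcal/mol.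

Where does the step lead? The path closes with a reaction energy in electronic energy between the minima at the two ends of the path at ωB97M-V/def2-TZVP//B3LYP-D3(BJ)/def2-SVP in the gas phase that comes to 8.6 kcal/mol. The same two minima show a reaction energy in electronic energy between the minima at the two ends of the path at B3LYP-D3(BJ)/def2-SVP in the gas phase that comes to -1.6 kcal/mol. The two products show a reaction energy in electronic energy between the separate, relaxed molecules of the two sides at ωB97M-V/def2-TZVP//B3LYP-D3(BJ)/def2-SVP in the gas phase that comes to 16.1 kcal/mol. The blind forecast of 4.0 kcal/mol for the reaction energy in electronic energy between the separate, relaxed molecules of the two sides at ωB97M-V/def2-TZVP//B3LYP-D3(BJ)/def2-SVP in the gas phase was 12.1 kcal/mol too low.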